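Look at the reactant `C/[N:1]=[C:8](\O)[C:6](O)=[CH2:5]` and read the groups off the drawing. N1 carries a methyl group and is double bonded to C8. C8 bears a hydroxyl group and is single bonded to C6. C6 bears the second hydroxyl group and is double bonded to the methylene carbon C5. Four atoms in a row, then, with a double bond at each end of the chain.

Now the product `C[N:1]1[CH2:5][C:6](O)=[C:8]1O`. What has happened? C5-N1 forms, and that closes a ring of four atoms. C6-C5 drops to a single bond, C8-N1 drops to a single bond, and C8-C6 rises to a double bond. Both hydroxyl groups end up on the ring's double bond.

What would you expect from the drawings alone? A forecaster who saw only the structures reasoned that joining the two ends of the chain and shifting the double bonds would happen in a single event with no intermediate. It reasoned that two conjugated double bonds would be traded for one new single bond inside a small ring, so that the closure should cost energy. The forecaster concluded that the transition state should therefore look like the product, with the new bond far along. The hydroxyl groups were expected to help the product only slightly, and the barrier was guessed accordingly.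

Before you follow the path, two conventions. On energies, barriers are counted from the minimum at the reactant end of the path; unless something else is named they are given in electronic energy, in the gas phase, at B3LYP-D3(BJ)/def2-SVP. On bonding, bond orders are Wiberg bond orders in the IAO basis.

Keep your eye on the two chain ends, C5 and N1, in the middle of the path. The calculation finds that 50% into the stretch of the path in which the bonds change, the electronic energy at B3LYP-D3(BJ)/def2-SVP in the gas phase stands at 59.4 kcal/mol above the minimum at the reactant end of the path; C5-N1 is 2.03 Å long (bond order 0.56). Where does the transition state lie? According to the calculation, the transition state lies at 52% of the stretch of the path in which the bonds change. On its position, the blind forecast that the transition state would be late does not hold: judged by how far the bond changes have come, the transition state is central.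

How high is the top? The calculation gives a 59.4 kcal/mol barrier in electronic energy above the minimum at the reactant end of the path at B3LYP-D3(BJ)/def2-SVP in the gas phase. Energies recomputed on the same geometries give a 59.3 kcal/mol barrier in electronic energy above the minimum at the reactant end of the path at ωB97M-V/def2-TZVP//B3LYP-D3(BJ)/def2-SVP in the gas phase. On the height, the blind forecast of 45.0 kcal/mol for the barrier in electronic energy above the minimum at the reactant end of the path at B3LYP-D3(BJ)/def2-SVP in the gas phase came out 14.4 kcal/mol too low.

Now move on toward the product end and look again at the same pair of atoms in the closing ring. The calculation finds that 95% into the stretch of the path in which the bonds change, the electronic energy at B3LYP-D3(BJ)/def2-SVP in the gas phase stands at 43.7 kcal/mol above the minimum at the reactant end of the path; C5-N1 is 1.65 Å long (bond order 0.90).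

One question is left: does the path show a second event anywhere? On its shape, the blind forecast that the path would run in one stage holds: the path runs in one stage.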